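What sits on the reacting atoms of `c1ccc([N+:7](=[CH2:5])[O-:6])cc1.C[C:9]#[CH:4]>>C[C:9]1=[CH:4][O:6][N:7](c2ccccc2)[CH2:5]1`? N7 carries a phenyl ring and a formal positive charge, and O6 next to it carries a formal negative charge. C5 is a bare methylene end. On the other molecule, C9 bears a methyl group and C4 bears a hydrogen.

Which bonds change? The step drawn here, read from left to right, is a 1,3-dipolar cycloaddition of a nitrone to an alkyne. C5-C9 forms, and O6-C4 forms as well. C5-N7 drops to a single bond, and C9-C4 drops to a double bond. The product holds a five-membered ring.

How high should the climb be, and how much energy should come back? The forecaster reasoned that the phenyl group on N7 would slightly lower the reactivity of the nitrone. It expected a moderate frontier-orbital gap because neither partner carried a strong electron-withdrawing activator. Such a pair should have a barrier typical of an unactivated nitrone and alkyne. The forecaster reasoned that two pi bonds would be traded for two new sigma bonds. It argued that cycloadditions of alkynes would release more energy than those of alkenes. Loss of conjugation with the phenyl group should offset part of that gain. The step should still be strongly exothermic.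

How high is the saddle point? Unless something else is named, an energy here is an electronic energy at ωB97M-V/def2-TZVP on geometries from B3LYP-D3(BJ)/def2-SVP in the gas phase, and a barrier is counted from the separated molecules. The calculation gives a barrier of 13.0 kcal/mol in electronic energy above the separated molecules at ωB97M-V/def2-TZVP//B3LYP-D3(BJ)/def2-SVP in the gas phase. The blind forecast of 13.5 kcal/mol for the barrier in electronic energy above the separated molecules at ωB97M-V/def2-TZVP//B3LYP-D3(BJ)/def2-SVP in the gas phase was 0.5 kcal/mol too high, which counts as a hit.

What does that number become in other kinds of energy? Next comes a barrier of 14.3 kcal/mol in electronic energy with zero-point energy above the separated molecules at ωB97M-V/def2-TZVP//B3LYP-D3(BJ)/def2-SVP in the gas phase. Going from electronic energy to electronic energy with zero-point energy at B3LYP-D3(BJ)/def2-SVP in the gas phase raises the barrier, counted from the separated molecules, by 1.4 kcal/mol. Enthalpy brings a barrier of 13.7 kcal/mol in enthalpy above the separated molecules at ωB97M-V/def2-TZVP//B3LYP-D3(BJ)/def2-SVP in the gas phase. Going from electronic energy to enthalpy at B3LYP-D3(BJ)/def2-SVP in the gas phase moves the barrier, counted from the separated molecules, by 0.8 kcal/mol, which counts as about the same. Free energy brings a barrier of 25.5 kcal/mol in free energy (harmonic, 1 atm) above the separated molecules at ωB97M-V/def2-TZVP//B3LYP-D3(BJ)/def2-SVP in the gas phase. Going from electronic energy to free energy (harmonic, 1 atm) at B3LYP-D3(BJ)/def2-SVP in the gas phase raises the barrier, counted from the separated molecules, by 12.5 kcal/mol.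

What do the softest vibrations do to that figure? The treatment of low modes after Grimme gives each vibration an entropy between that of a harmonic oscillator and that of a free rotor, closer to the rotor the softer the vibration, while zero-point energy and enthalpy stay harmonic. Used here, this treatment yields a barrier of 26.0 kcal/mol in free energy (low modes after Grimme, 1 atm) above the separated molecules at ωB97M-V/def2-TZVP//B3LYP-D3(BJ)/def2-SVP in the gas phase.

What remains to choose? The last choice is the standard state, which brings a barrier of 23.6 kcal/mol in free energy (harmonic, 1 M) above the separated molecules at ωB97M-V/def2-TZVP//B3LYP-D3(BJ)/def2-SVP in the gas phase. Its partner with the low modes so treated is a barrier of 24.1 kcal/mol in free energy (low modes after Grimme, 1 M) above the separated molecules at ωB97M-V/def2-TZVP//B3LYP-D3(BJ)/def2-SVP in the gas phase.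

Where does the step lead? The path ends at a reaction energy of -46.4 kcal/mol in electronic energy between the minima at the two ends of the path at ωB97M-V/def2-TZVP//B3LYP-D3(BJ)/def2-SVP in the gas phase. The geometry method yields a reaction energy of -46.2 kcal/mol in electronic energy between the minima at the two ends of the path at B3LYP-D3(BJ)/def2-SVP in the gas phase. The relaxed molecules yield a reaction energy of -51.2 kcal/mol in electronic energy between the separate, relaxed molecules of the two sides at ωB97M-V/def2-TZVP//B3LYP-D3(BJ)/def2-SVP in the gas phase. The blind forecast of -48.0 kcal/mol for the reaction energy in electronic energy between the separate, relaxed molecules of the two sides at ωB97M-V/def2-TZVP//B3LYP-D3(BJ)/def2-SVP in the gas phase was 3.2 kcal/mol too high.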